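`CC(=O)c1ccc([C:7]2=[C:5](Cl)[C:6](=[O:9])[C:4](=[O:2])[O:1]2)cc1>>CC(=O)c1ccc([C:7]([C:5](Cl)=[C:6]=[O:9])=[O:1])cc1.[C-:4]#[O+:2]`

`Cl[C:5]1=[C:7](C2CC2)[O:1][C:4](=[O:2])[C:6]1=[O:9]>>[O+:2]#[C-:4].Cl[C:5]([C:7](C1CC1)=[O:1])=[C:6]=[O:9]`

As drawn, from left to right, either reaction is a loss of carbon monoxide from a furan-2,3-dione to an alpha-oxoketene.

Same in both: the reactant is a five-membered ring with one oxygen in it. Going round it, O1 is bonded to C4, C4 to C6, C6 to C5, C5 to C7, and C7 back to O1. C4 carries the carbonyl oxygen O2, C6 carries the carbonyl oxygen O9, C5 carries the chlorine, and C5-C7 is the ring's double bond.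

Two bonds break, the same two in both reactions: O1-C4 and C4-C6. This opens the ring and frees C4 with O2 as carbon monoxide, with C4-O2 rising to a triple bond. O1-C7 rises to a double bond, which makes C7 a ketone carbon. C5-C7 drops to a single bond. C5-C6 rises to a double bond, and C5, C6 and O9 make up the ketene end, with the chlorine still on C5. So the second product is an open chain: the ketone at C7 joined directly to the ketene carbon C5.

The one change is the group on C7. In the 4-acetylphenyl member, C7 carries a benzene ring with an acetyl group para to C7. In the cyclopropyl member, C7 carries a three-membered carbon ring, attached through one of its carbons. C7 is an end of neither breaking bond: it sits next to O1, which is an end of O1-C4, and its own bonds to O1 and C5 are the ones that change order.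

A barrier means, for both members, the height above the reactant at its lowest located minimum; the numbers compared are electronic energies in the gas phase; gaps of 1.0 kcal/mol or less are left uncalled; the geometries come from B3LYP-D3(BJ)/def2-SVP for both levels. The 4-acetylphenyl member's barrier stands at 35.0 kcal/mol and the cyclopropyl member's at 30.9 kcal/mol at B3LYP-D3(BJ)/def2-SVP; between the two lies a gap of 4.1 kcal/mol, the cyclopropyl member being the lower. At ωB97M-V/def2-TZVP the calculation gives 32.6 kcal/mol for the 4-acetylphenyl member and 30.4 kcal/mol for the cyclopropyl member; the gap is 2.2 kcal/mol, and the lower barrier is the cyclopropyl member's. The barriers move by -2.4 kcal/mol for the 4-acetylphenyl member and by -0.5 kcal/mol for the cyclopropyl member between B3LYP-D3(BJ)/def2-SVP and ωB97M-V/def2-TZVP; the cyclopropyl member's barrier less the 4-acetylphenyl member's makes a gap of -4.1 kcal/mol before the change and of -2.2 kcal/mol after, a move of 1.9 kcal/mol. For the 365 pairs counted in this class, which 258 reactions make up, the median size of a barrier's move is 0.7 kcal/mol, that of a gap's move 0.5 kcal/mol; 1.8 kcal/mol or less is the move of eight gaps in ten; of the 208 pairs whose gap is called at B3LYP-D3(BJ)/def2-SVP, the order at ωB97M-V/def2-TZVP is the same in 181, the reverse in 2 and too close to call in 25; this pair is among those counted. As for a further pair of this class, the gap at B3LYP-D3(BJ)/def2-SVP stands for the gap at ωB97M-V/def2-TZVP, give or take 1.8 kcal/mol in eight cases of ten; the barriers themselves move somewhat further: 0.7 kcal/mol in the median against 0.5 kcal/mol, less than twice as far; the 1.8 kcal/mol comes from the spread of the gaps' moves and says nothing of the error of either level. With 1.9 kcal/mol, the move of this pair's gap lies beyond the allowance of 1.8 kcal/mol; the pair's order holds: the cyclopropyl member has the lower barrier at B3LYP-D3(BJ)/def2-SVP and at ωB97M-V/def2-TZVP.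

How often such an estimate holds was counted on some computed cases of the class; for further cases it may hold less often.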